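How high is the barrier in this molecule? Begin with the drawing: `O=C([N:1]1[CH2:5][CH2:7][N:6]([C:2](C)(CO)C)[CH2:3][CH2:4]1)CC1([C@H]2C[C@H](C[C@H](N2S(c2ccc(cc2)Cl)(=O)=O)C2CC2)O)CC1`. The ring at the centre holds N6, C3, C4, N1, C5 and C7. N1 bears a carbonyl, and beyond it a methylene leads to a cyclopropane that carries a piperidine with a hydroxyl, a cyclopropyl group and, on its nitrogen, a chlorophenylsulfonyl group. N6 bears C2, a carbon with methyl groups and a hydroxymethyl arm. No bond forms or breaks: this is a piperazine ring passing out of its chair. Read in order, the moving part is C7-C5-N1-C4-C3-N6, every atom of that ring. In the chair, C2 on N6 is equatorial. The energies and structures come from OrbMol v2, a neural network potential.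

The forecaster began with the contrast between the nitrogens: N1, sharing its lone pair with the carbonyl, was taken as nearly flat, which removed some torsional strain and made the flap motion cheaper than in a saturated carbocycle. It reasoned that N1 would hold its amide plane throughout, leaving the twisting to gather around N6 and the bonds C3-C4 and C5-C7. It then judged that the methyl groups and hydroxymethyl arm on C2 already crowded the ring hydrogens on C3 and C7, and that a twist form would relieve a little of this if C2 stayed pseudo-equatorial instead of going to a flagpole site, the path it thought likely. N6 was also allowed to flatten somewhat, softening the distortion further. The weak contact of the hydroxyl with the N6 lone pair was assumed to survive in both forms and largely cancel, and the sulfonylated piperidine beyond the amide was treated as a spectator. It therefore settled on a twist-boat a little below the carbocyclic value, reached over a half-chair-like crossing, with the flat amide nitrogen pulling the barrier down and the bulky group adding little.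

The potential stands in for ωB97M-V with def2-TZVPD. The two minima are a chair and a boat-like form. Barriers count from the starting minimum, as gas-phase electronic energy. The path crosses a saddle point 8.4 kcal/mol above the start. A single starting conformer lies behind the barrier. The second minimum sits 4.9 kcal/mol above the first. The profile also holds a return barrier of 3.5 kcal/mol. The total of the bond angles around N6 is about 340° in the chair, 338° at the saddle and about 345° in the boat-like form. The total of the bond angles around N1 goes from about 355° in the chair to 360° in the transition structure and to about 360° in the boat-like form. The inverted chair lies beyond this step and was not calculated. On the barrier the forecaster offered 9.5 kcal/mol, which is 1.1 kcal/mol too high. For the end minus the start the forecast was 4.8 kcal/mol, 0.1 kcal/mol too low.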